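How high is the barrier when the methoxy group walks from one end of this three-carbon chain to the other, and what does the transition state look like?

Let us begin with what a forecaster had in hand for that question, and what it lacked. It had the structures, the list of bonds that change, the level of theory and the medium. It had no number from the calculation, neither an energy nor a distance. Here is the step as drawn: `C[O:3][C@:6](C)(O)/[CH:7]=[CH:5]\N>>C[O:3][C@H:5](N)/[CH:7]=[C:6](\C)O`. Read the left side with care. C6 carries four groups: the methoxy oxygen O3, a methyl group, a hydroxyl group and C7. C7 is doubly bonded to C5, and C5 bears an amino group. Now the right side. O3 is bonded to C5, beside the amino group, and C7 is doubly bonded to C6, which keeps its methyl and hydroxyl groups. So C5-O3 forms and C6-O3 breaks, C7-C5 drops to a single bond and C6-C7 rises to a double bond.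

The forecaster pictured O3 bridging C5 and C6 in a cyclic transition state. It reasoned that a stretching C6-O3 bond should leave positive charge on C6, where the hydroxyl lone pair could stabilize it. The amino group on C5 was expected to push electron density through C7 toward C6. The departing oxygen should become partly negative. From the structures one would therefore expect a polarized transition state close to an ion pair, and such a state should cost much less than a purely pericyclic one. The forecaster concluded that the missing solvent would keep the barrier from sinking to low values. The forecaster argued that the two ends of the step should lie close in energy, and that the transition state should sit roughly midway between them. Both partial bonds should be long and of similar length. The forecaster mistook C5 for the electron-rich carbon, which in this enamine is C7, and reasoned that C5 should therefore resist the incoming oxygen somewhat, and that C6 should release it readily. It expected the breaking bond C6-O3 to be slightly longer than the forming bond C5-O3.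

Now to the calculation, one item after another, with the lengths coming before the energy. Take the forming bond. Its final state is C5-O3 measuring 1.43 Å at the product end of the path. The optimised structure has C5-O3 measuring 2.34 Å at the transition state. The forecast of 2.15 Å for C5-O3 came out 0.19 Å too short. The bond that must break begins as C6-O3 measuring 1.43 Å at the reactant end of the path. The computed geometry shows C6-O3 measuring 2.42 Å at the transition state. The forecast of 2.22 Å for C6-O3 came out 0.20 Å too short. Side by side, C6-O3 at the transition state, 2.42 Å, is longer than C5-O3, 2.34 Å.

Lengths alone leave open how far each bond has come, and for that we turn to bond orders. Bond orders are Wiberg bond orders in the IAO basis and charges are IAO charges, at B3LYP-D3(BJ)/def2-SVP. The two bonds at O3 carry a C5-O3 bond order of 0.22 at the transition state and a C6-O3 bond order of 0.19. The carbon chain has a C7-C5 bond order of 1.36 and a C6-C7 bond order of 1.42. Read as progress, C5-O3 stands at 24% of its change in bond order, and C6-O3 stands at 79% of its change in bond order. Along the path C5-O3 lags behind C6-O3. The two forming and breaking bonds have made 52% of their change in bond order on average at the transition state. The blind forecast that the transition state would be central holds: the transition state is central.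

One question remains, the height of the climb. The path has a single stage. Energies need a convention. What follows is electronic energy at ωB97M-V/def2-TZVP on geometries from B3LYP-D3(BJ)/def2-SVP in the gas phase wherever nothing else is named, with each barrier counted from the minimum at the reactant end of the path. For this step the calculation gives a barrier of 60.6 kcal/mol in electronic energy above the minimum at the reactant end of the path at ωB97M-V/def2-TZVP//B3LYP-D3(BJ)/def2-SVP in the gas phase. The blind forecast of 34.0 kcal/mol for the barrier in electronic energy above the minimum at the reactant end of the path at ωB97M-V/def2-TZVP//B3LYP-D3(BJ)/def2-SVP in the gas phase came out 26.6 kcal/mol too low.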